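At the reactant end of the path every bond is as drawn on the left of the reaction: `O=[C:8]([CH:5]=[N+:7]=[N-:9])[CH2:3]CC(F)(F)F>>[N:9]#[N:7].O=[C:8]=[CH:5][CH2:3]CC(F)(F)F`. The reactant is an open chain. C8 carries the carbonyl oxygen and has two carbon neighbours, C5 and C3. C5 carries one hydrogen and is joined to N7, and N7 is joined to the terminal N9. N7 has the formal plus charge and N9 the formal minus charge. C3 is a methylene carbon, and a second methylene group links it to the trifluoromethyl group. As drawn, from left to right, this step is a Wolff rearrangement.

What has to change can be read by comparing the two sides. On the right stand two species, `[N:9]#[N:7]` and `O=[C:8]=[CH:5][CH2:3]CC(F)(F)F`. The two nitrogen atoms form a molecule of their own there, so C5-N7 breaks. C3 no longer sits on C8 but on C5, so C3-C8 breaks and C3-C5 is the new bond. That makes two bonds that break and one that forms. C8-C5 rises to a double bond, and N7-N9, drawn double on the left, is drawn triple on the right. In the second product C8 holds the oxygen and C5, while C5 holds its hydrogen and C3. The carbonyl oxygen stays on C8, and the stretch from C3 to the trifluoromethyl group is the same on both sides.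

Where on the path does the transition state lie, and how high does it stand? Unless something else is named, an energy here is an electronic energy at B3LYP-D3(BJ)/def2-SVP in the gas phase, and a barrier is counted from the minimum at the reactant end of the path. The bond orders are of Wiberg's kind, in the IAO basis. Three distances are the ones to watch. C5-N7 tells where the nitrogen pair stands relative to C5, and C3-C8 and C3-C5 tell where C3 stands between its old neighbour and its new one. A point on the way up gives all three. In the calculation, at 25% of the stretch of the path in which the bonds change the electronic energy at B3LYP-D3(BJ)/def2-SVP in the gas phase is 42.4 kcal/mol above the minimum at the reactant end of the path, with C3-C5 at 2.35 Å (bond order 0.08), C3-C8 at 1.56 Å (0.88), C5-N7 at 1.94 Å (0.48). The transition state comes next on the path. The transition state lies at 40% of the stretch of the path in which the bonds change, and judged by how far the bond changes have come, the transition state is central. The climb to it comes out as a 44.9 kcal/mol barrier in electronic energy above the minimum at the reactant end of the path at B3LYP-D3(BJ)/def2-SVP in the gas phase. Beside it stands a 34.8 kcal/mol barrier in electronic energy above the minimum at the reactant end of the path at ωB97M-V/def2-TZVP//B3LYP-D3(BJ)/def2-SVP in the gas phase.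

Do the three bonds change together, or one after the other? Along the path C3-C5 lags behind C5-N7, and along the path C5-N7 changes before C3-C8. The computed path places the break of the nitrogen bond on its own: C5-N7 is half changed at 18% of the stretch of the path in which the bonds change. Beyond the transition state, the same three distances are worth a second look, with C3 as the atom to keep in view. At 49% of the stretch of the path in which the bonds change the electronic energy at B3LYP-D3(BJ)/def2-SVP in the gas phase is 44.3 kcal/mol above the minimum at the reactant end of the path, with C3-C5 at 2.12 Å (bond order 0.28), C3-C8 at 1.65 Å (0.70), C5-N7 at 2.35 Å (0.11). The point at 49% of that stretch is not the path's end: its energy stands 66.2 kcal/mol above the minimum at the product end of the path. The step has a reaction energy of -21.9 kcal/mol in electronic energy between the minima at the two ends of the path at B3LYP-D3(BJ)/def2-SVP in the gas phase. On the same geometries the more reliable ωB97M-V/def2-TZVP gives this step a reaction energy of -32.1 kcal/mol.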